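In `[Cl:3][C:5][Cl:4].COc1ccccc1C(C)(C)[C:9]#[CH:6]>>COc1ccccc1C(C)(C)[C:9]1=[CH:6][C@:5]1([Cl:3])[Cl:4]` the bonds to make are C5-C6 and C5-C9, and the bond to give up is one of the three in C6-C9, drawn triple on the left and double on the right. The step drawn here, read from left to right, is an addition of a singlet carbene to an alkyne (a cyclopropene forms). On the left stand two separate molecules. One of them, `[Cl:3][C:5][Cl:4]`, is dichlorocarbene: C5 carries Cl3 and Cl4 and nothing else, two bonds in all, and the drawing puts a formal charge on none of its atoms. The other, `[CH:6]#[C:9]C(C)(C)c1ccccc1OC`, is a terminal alkyne. Its end carbon, C6, carries one hydrogen, and C9 is joined to a carbon with two methyl groups and a benzene ring on it. That benzene ring has two substituents on adjacent carbons, this carbon and a methoxy group, and hydrogen on the other four. On the right stands one molecule, `COc1ccccc1C(C)(C)[C:9]1=[CH:6][C:5]1([Cl:3])[Cl:4]`, a cyclopropene, whose three-membered ring holds a carbon-carbon double bond. Both sides hold the same atoms, and the drawing shows no by-product. Both new bonds end at C5, which joins the two alkyne carbons and has four single bonds on the product side. In the ring, C5 bears both chlorine atoms, C6 bears the hydrogen, and C9 bears the carbon with the two methyl groups and the benzene ring.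
Both levels are run on one set of geometries, from B3LYP-D3(BJ)/def2-SVP; reaction energies are differences between the separate, relaxed molecules of the two sides; the energies are electronic, in the gas phase. This step's reaction energy is -72.9 kcal/mol at M06-2X/def2-TZVP and -70.4 kcal/mol at ωB97M-V/def2-TZVP, a shift of +2.5 kcal/mol. For this class (239 counted steps), the median shift is +2.7 kcal/mol, with eight of ten between +1.9 kcal/mol and +3.4 kcal/mol; among those counted, this step lies inside that span. Given a further step of the class, the class's rule gives that step's reaction energy at ωB97M-V/def2-TZVP as the one at M06-2X/def2-TZVP plus 2.7 kcal/mol; 0.8 kcal/mol is the margin (how far that span reaches from its median); it is the shift's spread that the margin measures: how near either level comes to the true value is another matter. Worked on this step, -72.9 kcal/mol plus 2.7 kcal/mol makes -70.2 kcal/mol; the value computed at ωB97M-V/def2-TZVP is -70.4 kcal/mol, 0.2 kcal/mol away, inside the margin.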